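The forecaster thought of cost at the first look at the structures. The step as drawn is `FC(F)[CH2:5][OH:6].c1cc(C[CH:9]=[O:3])co1>>FC(F)[CH:5]=[O:6].c1cc(C[CH2:9][OH:3])co1`. As drawn, from left to right, this step is an uncatalysed transfer of two hydrogens from an alcohol to a carbonyl group. Partner A is `[OH:6][CH2:5]C(F)F`, which bears H5, C5, O6 and H6, and partner B is `[O:3]=[CH:9]Cc1ccoc1`, which bears O3 and C9.

What can be read off the drawing? On the left, C5 carries O6 and the difluoromethyl group, and C9 carries O3 and a methylene group leading to a five-membered ring with one oxygen. H5-C5 and O6-H6 break, while H5-C9 and H6-O3 form. C5-O6 rises to a double bond and C9-O3 drops to a single bond.

What could be judged from that alone? The forecaster reasoned that bringing two molecules together would cost heavily in free energy. It thought that the difluoromethyl group would make C5 a poor hydride donor. The forecaster argued that the aldehyde carrying the two fluorines would be destabilized, and that the ring-bearing side should neither help nor hinder. The forecaster concluded that the exchange should run uphill. An uphill step was thought to place the transition state late, with the breaking bonds well extended and the forming bonds already substantially made. The forecaster expected H5-C5 to be stretched well beyond its normal length. For O6-H6 it expected a moderate stretch. The forecaster inferred a free energy barrier from the entropic cost and the poor hydride donor.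

Each of those items can now be put to the calculation, beginning with geometry. How far has H5 moved from C5 at the saddle point? The optimised path runs from H5-C5 at 1.11 Å at the reactant end of the path to H5-C5 at 1.33 Å at the transition state. The forecast of 1.42 Å for H5-C5 came out 0.09 Å too long, which counts as a hit. And the other bond that has to break? The computed path goes from O6-H6 at 0.97 Å at the reactant end of the path to O6-H6 at 1.25 Å at the transition state. On this oxygen-hydrogen bond, the forecast of 1.12 Å for O6-H6 came out 0.13 Å too short. The receiving atoms have to be checked as well. The incoming bonds come with H5-C9 at 1.35 Å and H6-O3 at 1.14 Å.

Lengths alone leave a further question open, and it needs another measure. The charges are IAO charges and the bond orders are of Wiberg's kind, in the IAO basis, at B3LYP-D3(BJ)/def2-SVP. How far has each breaking bond travelled? H5-C5 has covered 50% of the way to its product bond order at the transition state, and O6-H6 has covered 55% of the way to its product bond order. And the forming ones? H5-C9 has covered 48% of the way to its product bond order, and H6-O3 has covered 56% of the way to its product bond order. On average the four forming and breaking bonds stand at 52% of their change in bond order. On the position of the saddle point along the path: the blind forecast that the transition state would be late does not hold: the transition state is central. Is this one event or several? Along the path the bonds change in one stage. Which way has charge gone by the saddle point? Partner A has given up 0.16 e of charge at the transition state, and partner B has taken up 0.16 e of charge at the transition state.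

The cost is the last thing to ask about, and its terms have to be fixed. What follows is free energy (low modes after Grimme, 1 atm) at ωB97M-V/def2-TZVP on geometries from B3LYP-D3(BJ)/def2-SVP in the gas phase, with each barrier counted from the separated molecules, wherever nothing else is named. What does the exchange itself cost? The calculation has a reaction energy that comes to 6.7 kcal/mol between the separate, relaxed molecules of the two sides, in free energy (low modes after Grimme, 1 atm) at ωB97M-V/def2-TZVP//B3LYP-D3(BJ)/def2-SVP in the gas phase. What must each partner pay to reach the saddle point? The electronic distortion energy of partner B at B3LYP-D3(BJ)/def2-SVP in the gas phase, 15.5 kcal/mol, is smaller than that of partner A, 55.8 kcal/mol. Against this distortion stands an electronic interaction energy of -48.9 kcal/mol between the two distorted partners at the transition state at B3LYP-D3(BJ)/def2-SVP in the gas phase. How high is the climb, and how much does the answer depend on the functional? The barrier in free energy (low modes after Grimme, 1 atm) above the separated molecules in the gas phase, always with the saddle point and the minima on both sides as optimised at B3LYP-D3(BJ)/def2-SVP, comes to 32.8 kcal/mol at B3LYP-D3(BJ)/def2-SVP, 38.4 kcal/mol at B3LYP-D3(BJ)/def2-TZVP, 35.1 kcal/mol at PBE0-D3(BJ)/def2-TZVP, 40.9 kcal/mol at ωB97X-D/def2-TZVP and 41.9 kcal/mol at ωB97M-V/def2-TZVP. The blind forecast of 39.0 kcal/mol for the barrier in free energy (low modes after Grimme, 1 atm) above the separated molecules at ωB97M-V/def2-TZVP//B3LYP-D3(BJ)/def2-SVP in the gas phase came out 2.9 kcal/mol too low.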